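`F[C:5]1=[CH:4][C@@H:8](c2ccccc2)[N:9]=[N:1][CH2:7]1>>F[C:5](/[CH:4]=[CH:8]/c1ccccc1)=[CH2:7].[N:9]#[N:1]`

`O=C[C:5]1=[CH:4][C@H:8](c2ccccc2)[N:9]=[N:1][CH2:7]1>>O=C[C:5](/[CH:4]=[CH:8]/c1ccccc1)=[CH2:7].[N:9]#[N:1]`

Each of the two reactions drawn here, read from left to right, is a retro-Diels-Alder loss of dinitrogen from a 3,6-dihydropyridazine to a diene.

What stays the same in both reactions is the ring: in the fluoro member and the formyl member alike, six atoms, C5, C4, C8, N9, N1 and C7, close a six-membered ring that holds a carbon-carbon double bond at C4-C5 and a nitrogen-nitrogen double bond at N1-N9. C8 carries a phenyl group and one hydrogen, and C7 is a methylene carbon. In each reaction, C8-N9 and C7-N1 break, two bonds of the ring. No new bond joins two atoms that were apart. N1-N9 rises to a triple bond. In the carbon chain, C8-C4 rises to a double bond, C5-C7 rises to a double bond, and C4-C5 drops to a single bond. The one group that is changed stands on C5: a fluorine atom in the fluoro member, and a formyl group, attached through its carbonyl carbon, in the formyl member. No bond of C5 breaks. This atom is bonded directly to C7, whose bond to N1 breaks, and two bonds separate it from C8, whose bond to N9 breaks. Each member gives dinitrogen and an open-chain diene, drawn trans about its inner alkene, with the phenyl group on C8, the changed group on C5 and C7 as the methylene end.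

Every barrier below is computed at B3LYP-D3(BJ)/def2-SVP in the gas phase; for either member a barrier is the height above the reactant at its lowest located minimum; which barrier is the lower is said only for gaps over 1.0 kcal/mol; both kinds of energy are computed on one set of geometries, optimised at B3LYP-D3(BJ)/def2-SVP, with the harmonic frequencies from there; the free energies are for 298.15 K, each molecule taken as an ideal gas at 1 atm. The fluoro member's barrier stands at 7.2 kcal/mol and the formyl member's at 4.4 kcal/mol in electronic energy; the formyl member's is the lower by 2.8 kcal/mol. The barriers in free energy are 5.1 kcal/mol for the fluoro member and 3.0 kcal/mol for the formyl member, a gap of 2.1 kcal/mol with the formyl member as the lower. Going from electronic energy to free energy, the barrier of the fluoro member moves by -2.1 kcal/mol, that of the formyl member by -1.4 kcal/mol; the gap between the two, counted as the formyl member's barrier less the fluoro member's, changes from -2.8 kcal/mol to -2.1 kcal/mol, by 0.7 kcal/mol. For the 315 pairs counted in this class, which 253 reactions make up, 1.8 kcal/mol is the median size of a barrier's move and 0.4 kcal/mol that of a gap's; eight of ten gaps move by 0.7 kcal/mol or less; counted over the 144 pairs whose gap is called in electronic energy: the same order in free energy in 120, the other order in none, too close to call in 24; this pair is among those counted. For a further pair of this class, take the gap in electronic energy as the estimate of the gap in free energy, usually to within 0.7 kcal/mol; a barrier by itself moves by 1.8 kcal/mol in the median, at least twice as far as a gap (0.4 kcal/mol); these numbers are on the change of the kind of energy alone, not on how true the harmonic treatment is. This pair's gap moves by 0.7 kcal/mol, within the allowance of 0.7 kcal/mol; the order of the two holds, with the formyl member the lower in electronic energy as in free energy.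

How often such an estimate holds was counted on some computed cases of the class; for further cases it may hold less often.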